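The first thing on the page is the drawing: `COC(=O)[C:3](C)=[N+:6]=[N-:5].C[C:4]#[C:1]C(F)(F)F>>COC(=O)[C@@:3]1(C)[N:6]=[N:5][C:1](C(F)(F)F)=[C:4]1C`.

The forecaster thought of the diazo compound as the three-atom partner and of the alkyne as the two-atom partner. It reasoned that no bond would break outright. It judged that the cost would lie mostly in lost pi bonding and in bending both molecules toward each other.

How long should the forming bonds be at the saddle point? The trifluoromethyl group on C1 should polarise the alkyne so that C4 would be the more electron-poor end. The forecaster reasoned that the carbon end of the diazo compound would be the richer nucleophile. To the forecaster, C4 was the better electrophile for it. It expected C3-C4 to be the shorter of the two forming bonds, with N5-C1 trailing at a clear distance. The methyl groups on C3 and C4 should stretch C3-C4 slightly.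

Where on the path should the saddle point stand? The forecaster judged that it would lie in the central region.

How high should the barrier be? The forecaster reasoned that the trifluoromethyl group would activate the alkyne. It argued that the ester group would deactivate the diazo compound. The methyl groups at the bonding carbons should add to the cost as well. The forecaster weighed these influences and settled on one figure for the barrier.

Now to the calculation, and to the step itself. The step drawn here, read from left to right, is a 1,3-dipolar cycloaddition of a diazo compound to an alkyne. Partner A is `COC(=O)[C:3](C)=[N+:6]=[N-:5]`, which bears C3, N5 and N6, and partner B is `C[C:4]#[C:1]C(F)(F)F`, which bears C1 and C4.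

The drawing can be read atom by atom. C3 bears the methyl group and the ester group, C4 bears a methyl group, and C1 bears the trifluoromethyl group. Two bonds form, C3-C4 and N5-C1, and the product holds a five-membered ring made of C3, N6, N5, C1 and C4. C3-N6 drops to a single bond. C4-C1 is a triple bond in the alkyne and a double bond in the ring.

Is there one saddle point between the two ends? Along the path the bonds change in one stage, and the structure at the top of the path has a single imaginary frequency of 415i cm-1.

The carbon-carbon contact comes first in this structure. The optimised geometry has a C3-C4 distance of 2.30 Å at the transition state. The forecast of 2.25 Å for C3-C4 turned out 0.05 Å too short, which counts as a hit.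

Across the ring stands the contact between nitrogen and carbon, with an N5-C1 distance of 2.19 Å. The forecast of 2.55 Å for N5-C1 turned out 0.36 Å too long. The guess that C3-C4 would be the shorter of the two forming bonds does not hold.

For scale, the finished ring has a C3-C4 distance of 1.51 Å at the product end of the path and an N5-C1 distance of 1.42 Å.

The next question concerns the bonds themselves. Bond orders are Wiberg bond orders in the IAO basis and charges are IAO charges, at B3LYP-D3(BJ)/def2-SVP. At the saddle point the calculation has C3-C4 with a bond order of 0.28 at the transition state and N5-C1 with a bond order of 0.29. Among the bonds present from the outset stand C3-N6 with a bond order of 1.24, C4-C1 with a bond order of 2.44 and N6-N5 with a bond order of 2.30. C3-C4 has made 28% of its change in bond order, and N5-C1 has made 26% of its change in bond order. The two forming bonds have made 27% of their change in bond order on average. The blind forecast that the transition state would be central does not hold: the saddle point is early.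

Does charge pass between the two molecules on the way up? Partner A has given up 0.11 e of charge at the transition state, and partner B has taken up 0.11 e of charge at the transition state. The orbitals involved in that passage include the HOMO of partner A at -6.4 eV at B3LYP-D3(BJ)/def2-SVP and the LUMO of partner B at 0.1 eV at B3LYP-D3(BJ)/def2-SVP. For the opposite pairing, the gap from the HOMO of partner A to the LUMO of partner B at B3LYP-D3(BJ)/def2-SVP, 6.5 eV, and the gap from the HOMO of partner B to the LUMO of partner A at B3LYP-D3(BJ)/def2-SVP, 6.4 eV, are about the same.

What remains is the energy of the whole step. Unless something else is named, barriers are counted from the separated molecules and given in electronic energy, in the gas phase, at ωB97M-V/def2-TZVP//B3LYP-D3(BJ)/def2-SVP. The saddle point can be split into two bent molecules and their contact: the 18.8 kcal/mol of electronic energy to distort partner A, the 12.4 kcal/mol of electronic energy to distort partner B and the electronic interaction energy of -19.4 kcal/mol between them add up to the barrier of 11.8 kcal/mol in electronic energy above the separated molecules at B3LYP-D3(BJ)/def2-SVP in the gas phase.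

Beyond the saddle point lies a -50.8 kcal/mol reaction energy between the separate, relaxed molecules of the two sides, in electronic energy at ωB97M-V/def2-TZVP//B3LYP-D3(BJ)/def2-SVP in the gas phase.

A polar medium can be tried on the same structures: going from the gas phase to the SMD (solvation model based on density) continuum model of acetonitrile at B3LYP-D3(BJ)/def2-SVP, in electronic energy, moves the barrier, counted from the separated molecules, by 0.3 kcal/mol: the two values count as about the same.

The last question is the height of the barrier across methods. With the saddle point and the minima on both sides kept as optimised at B3LYP-D3(BJ)/def2-SVP, the barrier in electronic energy above the separated molecules in the gas phase comes to 11.8 kcal/mol at B3LYP-D3(BJ)/def2-SVP, 19.6 kcal/mol at B3LYP/6-31G(d), 13.7 kcal/mol at M06-2X/6-31G(d), 14.9 kcal/mol at ωB97X-D/def2-SVP and 15.3 kcal/mol at ωB97M-V/def2-TZVP. The blind forecast of 15.0 kcal/mol for the barrier in electronic energy above the separated molecules at ωB97M-V/def2-TZVP//B3LYP-D3(BJ)/def2-SVP in the gas phase turned out 0.3 kcal/mol too low, which counts as a hit.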